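`C[Si](C)(C)[N:9]=[N+:1]=[N-:8].CS[C:7]#[CH:4]`

Start with the drawings. The azide `C[Si](C)(C)[N:9]=[N+:1]=[N-:8]` carries a trimethylsilyl group on N9, with N1 in the middle of the azide chain and N8 at the other end. Each alkyne is terminal: C4 carries a hydrogen, and C7 carries the group that changes. In `[CH:4]#[C:7]SC` that group is methylthio, joined to C7 through sulfur; in `[CH:4]#[C:7]CC` it is ethyl, joined to C7 through carbon. So the change sits directly on an atom that gains a bond, and that atom bonds to the silyl-bearing nitrogen. Two bonds form, N9-C7 and N8-C4, and the reacting atoms close a ring of five atoms, giving `CSc1cnnn1[Si](C)(C)C` and `CCc1cnnn1[Si](C)(C)C`.

From these structures one would expect the two groups to behave differently. The forecaster thought the ethyl group would raise the alkyne's occupied orbital slightly and would leave the empty one almost alone. The forecaster reasoned that the sulfur lone pair would raise the occupied orbital and would push electron density onto C4. It reasoned that this push would help less than in the other ring closure, since C4 would meet N8, which it mistook for the less electrophilic azide end; this terminal nitrogen is in fact the more electrophilic end. The forecaster argued that soft, polarizable sulfur would also lower the alkyne's empty orbital and would ease the transition state whichever nitrogen landed where. The forecaster concluded that this two-sided effect would outweigh the supposed mismatch and would give the methylthio member the lower barrier, and it guessed a size for the gap.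

Energies are given in electronic energy at ωB97M-V/def2-TZVP//B3LYP-D3(BJ)/def2-SVP in the gas phase, unless something else is named, and a barrier is counted from the separated molecules. On the order of the two barriers, the blind forecast that the methylthio member would have the lower barrier holds: the barrier in electronic energy above the separated molecules at ωB97M-V/def2-TZVP//B3LYP-D3(BJ)/def2-SVP in the gas phase for the ethyl member, 22.8 kcal/mol, is higher than that for the methylthio member, 20.7 kcal/mol. The barrier in electronic energy above the separated molecules at ωB97M-V/def2-TZVP//B3LYP-D3(BJ)/def2-SVP in the gas phase of the methylthio member lies 2.1 kcal/mol below that of the ethyl member. As for the size of that gap, the blind forecast of 1.5 kcal/mol for the gap by which the methylthio member would lie below the other, both barriers taken in electronic energy above the separated molecules at ωB97M-V/def2-TZVP//B3LYP-D3(BJ)/def2-SVP in the gas phase, came out 0.6 kcal/mol too small, which counts as a hit.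

Now to the transition states themselves. The changed group stands on C7. The bond to ask about next is N9-C7, and its companion in the ring closure is N8-C4. Going through the two forming bonds one member at a time, N8-C4 at the transition state of the ethyl member, 2.09 Å, is shorter than N9-C7, 2.22 Å. Over on the sulfur side, N9-C7 at the transition state of the methylthio member, 2.19 Å, is longer than N8-C4, 2.09 Å. For how far each bond has come, the bond orders are of Wiberg's kind, in the IAO basis, at B3LYP-D3(BJ)/def2-SVP. The two members are about the same in the N9-C7 distance, the N8-C4 distance, the mean share of their change in bond order that the two forming bonds have made and the synchronicity, all at the transition state. Bond by bond, N8-C4 and N9-C7 are about equally far along at the transition state of the ethyl member, and at the transition state of the methylthio member, N8-C4 and N9-C7 are about equally far along. Along the reaction path, the transition state is early in both members.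

At the product end, the reaction energy in electronic energy between the separate, relaxed molecules of the two sides at ωB97M-V/def2-TZVP//B3LYP-D3(BJ)/def2-SVP in the gas phase for the ethyl member, -65.9 kcal/mol, and that for the methylthio member, -66.3 kcal/mol, are about the same. Back on the functional that produced the geometries, the barrier in electronic energy above the separated molecules at B3LYP-D3(BJ)/def2-SVP in the gas phase for the ethyl member, 17.3 kcal/mol, is higher than that for the methylthio member, 14.0 kcal/mol.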